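`C1C[C:5]([CH3:9])=[C:6]([C:2](C2CC2)=[O:4])C1>>C1C[C:5](=[CH2:9])/[C:6](=[C:2](/C2CC2)[OH:4])C1`

`Fc1c(F)c(F)c([C:2]([C:6]2=[C:5]([CH3:9])CCC2)=[O:4])c(F)c1F>>Fc1c(F)c(F)c(/[C:2](=[C:6]2\CCC[C:5]2=[CH2:9])[OH:4])c(F)c1F`

The two reactions drawn here belong to one class: read from left to right, each is a [1,5] sigmatropic shift of hydrogen from a methyl group, cis to the carbonyl group, to the oxygen of an enone or enal, giving a dienol.

The single change between the two structures lies on C2: the cyclopropyl member carries a three-membered carbocycle there, bound through one ring carbon, and the pentafluorophenyl member carries a benzene ring with fluorine on each of its five remaining positions. The rest of the drawing is common to both. Each reactant is built on a five-membered carbocycle with a ring double bond between C5 and C6. C5 bears a methyl group, whose carbon is C9 and one of whose hydrogens is H9. C6 bears the carbonyl carbon C2, which is doubly bonded to O4.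

The same changes apply in both reactions. H9-C9 breaks and H9-O4 forms. C9-C5 rises to a double bond, C5-C6 drops to a single bond, C6-C2 rises to a double bond, and C2-O4 drops to a single bond.

C2, the atom that bears the varied group, neither forms nor breaks a bond as drawn. It stands next to O4, the atom that takes up H9, and it is an end of both C6-C2 and C2-O4.

Each product is a dienol on the intact five-membered ring. C5 carries the methylene group of C9, C6 is doubly bonded to C2, and C2 bears the hydroxyl group of O4 and the former H9 beside the cyclopropyl or pentafluorophenyl group.

The kind of energy and the level stay the same throughout: electronic energy, at B3LYP-D3(BJ)/def2-SVP; the energies in both media rest on the geometries optimised in the gas phase; the zero of both barriers is the reactant at its lowest located minimum; a gap is called only where it is larger than 1.0 kcal/mol.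

The cyclopropyl member's barrier stands at 29.6 kcal/mol and the pentafluorophenyl member's at 28.1 kcal/mol in the gas phase: the pentafluorophenyl member has the lower barrier, by 1.5 kcal/mol.

The barriers in a conductor-like polarizable continuum model of toluene are 30.2 kcal/mol for the cyclopropyl member and 28.5 kcal/mol for the pentafluorophenyl member; the gap is 1.7 kcal/mol, and the lower barrier is the pentafluorophenyl member's.

The barriers move by +0.6 kcal/mol for the cyclopropyl member and by +0.4 kcal/mol for the pentafluorophenyl member between the gas phase and the conductor-like model of toluene; the gap, the pentafluorophenyl member's barrier less the cyclopropyl member's, goes from -1.5 kcal/mol to -1.7 kcal/mol: a move of 0.2 kcal/mol.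

Across 199 counted pairs of 138 reactions in this class, the sizes of the moves have these medians: 0.6 kcal/mol for a barrier, 0.1 kcal/mol for a gap; for eight of ten gaps the move is 0.3 kcal/mol or less; taken over the 77 pairs whose gap is called in the gas phase: the same order in the conductor-like model of toluene in 69, the other order in none, too close to call in 8; this pair is one of those counted.

Should a further pair of this class come up, the gap in the gas phase carries over to the conductor-like model of toluene as it is, within 0.3 kcal/mol in eight cases of ten; against a gap's 0.1 kcal/mol, a barrier's own median move is 0.6 kcal/mol: twice as much or more; what is counted is what the change of medium does to a pair's gap, not the error of the continuum model.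

With 0.2 kcal/mol, the move of this pair's gap lies within the allowance of 0.3 kcal/mol; the order of the two holds, with the pentafluorophenyl member the lower in the gas phase as in the conductor-like model of toluene.

How often such an estimate holds was counted on some computed cases of the class; for further cases it may hold less often.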